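Which bonds change in the step `[CH:2](=[CH:8]\c1ccc[nH]1)/C(c1ccc(OC)cc1)=O.[cH:4]1[cH:3]o[cH:9][cH:6]1>>COc1ccc(cc1)C([C@H:2]1[C@H:9]2O[C@@H:3]([C@@H:8]1c1[nH]ccc1)[CH:4]=[CH:6]2)=O`, how far have they changed at the transition state, and how high is the barrier?

C2 carries the carbonyl group, whose other side bears the methoxy-substituted benzene ring. C8 carries the pyrrole ring, joined through the ring carbon next to nitrogen. In the furan, C3 and C9 are the carbons bonded to the ring oxygen, and C4 and C6 are the carbons between them. The furan carries no substituent on C3 or C9, whereas C2 and C8 carry different groups.

In kind, the step is a Diels-Alder reaction.

The new bonds are C8-C3 and C2-C9. C2-C8 falls to a single bond, as do C3-C4 and C6-C9, and C4-C6 turns into a double bond. In the product, the oxygen bridges C3 and C9.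

How high is the step?

OrbMol v2 (a neural network potential) provided both energies and geometries. The potential imitates ωB97M-V/def2-TZVPD. A small network taught on similar steps at the potential's target DFT level corrected both geometries and energies.

With different groups on the two alkene carbons, are the new bonds equally long at the saddle point, and if they differ, which one is shorter? C2-C9 in the transition state, 2.22 Å, is longer than C8-C3, 2.00 Å.

Here, GFN2-xTB supplied charges and Wiberg bond orders.

How far have the bonds changed at this saddle point? The new bonds show a bond order of 0.41 for C8-C3 at the saddle point and a bond order of 0.30 for C2-C9. The alkene bond has a bond order of 1.37 for C2-C8. Around the furan ring, the computation shows a bond order of 1.28 for C3-C4, a bond order of 1.55 for C4-C6 and a bond order of 1.32 for C6-C9.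

Which partner gives electrons to the other? The furan has given up electron density at the saddle point, and the substrate has taken up electron density at the transition state.

For the energies, counting starts at the complex of the two partners, with gas-phase electronic energy.

This step has an activation barrier of 27.6 kcal/mol. The start is one located arrangement of the partners, in one conformer, which need not be the lowest.

Where does the step end? The computation finds a reaction energy of -2.2 kcal/mol between the minima at either end. The carbonyl group on the alkene lies away from the diene (exo), and the other approach is not told here.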